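Question: for the step `C[C@@H:8]([O:2]O)[CH2:3][O:5]N>>C[C@H:8]([O:5]N)[CH2:3][O:2]O`, how high is the barrier, how long are the two breaking bonds at the saddle point, and where on the path does the saddle point lie?

The forecaster could see the two drawn structures, the list of bonds that change, and the method to be used. It could see no energy, no optimised geometry and no bond order. What the drawing shows is this. In the reactant `C[C@H:8]([CH2:3][O:5]N)[O:2]O` the hydroperoxy group hangs on C8 through O2, and C8 also carries the methyl group. The aminooxy group hangs on the neighbouring methylene carbon C3 through O5. In the product `C[C@@H:8]([CH2:3][O:2]O)[O:5]N` the two groups have changed places. The bonds C8-O2 and C3-O5 break, and the bonds C8-O5 and C3-O2 form. The reacting atoms C8, C3, O2 and O5 make up a ring of four atoms at the transition state.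

From these structures the forecaster reasoned that nothing would be won or lost in bonding overall, since the product would be an isomer of the same type. It therefore expected a reaction energy close to zero and a saddle point in the middle of the path. On the barrier, the forecaster argued that both oxygen atoms would have to bridge the two carbon atoms at once, with poor overlap. It thought that neither group would help the carbon atoms to carry developing positive character, and that no conjugating group would spread anything out. A very costly exchange was what it expected. For the geometry, the forecaster pictured both breaking bonds as stretched to the length that a partly broken single bond between carbon and oxygen should have in such a bridged arrangement. It reasoned that the secondary carbon C8 should bear positive character better than the primary carbon C3, so that C8-O2 should be the more stretched of the two.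

Now the calculation, beginning with the geometry. The hydroperoxy oxygen starts with a C8-O2 distance of 1.43 Å at the reactant end of the path, and the optimised saddle point has a C8-O2 distance of 2.12 Å at the transition state. For this bond, the forecast of 2.06 Å for C8-O2 is 0.06 Å shorter than the calculated value and counts as a hit. The aminooxy oxygen starts with a C3-O5 distance of 1.42 Å at the reactant end of the path, and the same structure shows a C3-O5 distance of 1.91 Å at the transition state. The forecast of 1.97 Å for C3-O5 is 0.06 Å longer than the calculated value and counts as a hit. The two forming contacts in the four-membered arrangement are a C8-O5 distance of 2.11 Å and a C3-O2 distance of 1.93 Å. The stationary point carries a single imaginary frequency of 751i cm-1.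

How far has each bond come at that point? A word on terms is needed here: by bond order is meant the Wiberg bond order in the IAO basis, by charge the IAO charge, at B3LYP-D3(BJ)/def2-SVP. Of the breaking bonds, C8-O2 has made 72% of its change in bond order at the transition state, and C3-O5 has made 60% of its change in bond order. Of the forming bonds, C8-O5 has made 29% of its change in bond order, and C3-O2 has made 37% of its change in bond order. Over the whole set, the four forming and breaking bonds have made 50% of their change in bond order on average. On the place of the saddle point along the path, the blind forecast that the transition state would be central holds: this is a central transition state.

The energy is what remains. For all energies given, the level is ωB97M-V/def2-TZVP//B3LYP-D3(BJ)/def2-SVP in the gas phase and the energies are given in electronic energy, unless something else is named; a barrier is counted from the minimum at the reactant end of the path. The two isomers are separated by a reaction energy of 0.7 kcal/mol in electronic energy between the minima at the two ends of the path at ωB97M-V/def2-TZVP//B3LYP-D3(BJ)/def2-SVP in the gas phase. The exchange through the ring of four atoms costs an 82.7 kcal/mol barrier in electronic energy above the minimum at the reactant end of the path at ωB97M-V/def2-TZVP//B3LYP-D3(BJ)/def2-SVP in the gas phase. Set against that number, the blind forecast of 62.0 kcal/mol for the barrier in electronic energy above the minimum at the reactant end of the path at ωB97M-V/def2-TZVP//B3LYP-D3(BJ)/def2-SVP in the gas phase lies 20.7 kcal/mol under the calculated value.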